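`O=C(C(F)(F)F)[C:2]1=[CH:9][CH2:5]C[CH2:4]1`

What does the barrier of this step come to, and how far does that number differ from one level of theory to the next?

Start with the bonds that have to be made and broken. H5-H4 forms, while H5-C5 breaks and C4-H4 breaks. Inside the ring, C5-C9 rises to a double bond, C2-C4 rises to a double bond, and C9-C2 drops to a single bond. Now look at where those atoms sit in the reactant `O=C(C(F)(F)F)[C:2]1=[CH:9][CH2:5]C[CH2:4]1`. The ring has five members: C2, C9, C5, a methylene carbon and C4. C2 and C9 share the drawn double bond, and C2 also carries the carbonyl group with its trifluoromethyl group. H4 sits on C4 and H5 sits on C5. Both hydrogens leave the ring and end up joined to each other, which gives the ring product `O=C(C1=CCC=C1)C(F)(F)F` and dihydrogen `[H][H]`.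

The step drawn here, read from left to right, is a loss of dihydrogen from a five-membered ring (a 1,4-elimination across the ring).

The saddle point and the minima on both sides were optimised at B3LYP-D3(BJ)/def2-SVP, and every other level is a single point on those geometries. That leaves three questions. How high is the barrier at each level? What reaction energy does each level give? And how large is the shift of each level against the level of the geometry?

The level is B3LYP-D3(BJ)/def2-SVP in the gas phase and the energies are given in electronic energy, unless something else is named; a barrier is counted from the reactant at its lowest located minimum. Take the barrier to begin with. The barrier in electronic energy above the reactant at its lowest located minimum in the gas phase, always with the saddle point and the minima on both sides as optimised at B3LYP-D3(BJ)/def2-SVP, comes to 61.5 kcal/mol at B3LYP-D3(BJ)/def2-SVP, 66.7 kcal/mol at B3LYP/6-31G(d), 63.6 kcal/mol at B3LYP/def2-SVP, 66.5 kcal/mol at M06-2X/6-311+G(d,p) and 66.2 kcal/mol at M06-2X/def2-TZVP.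

Now the reaction energies, from the reactant on the left to the ring product and dihydrogen on the right. The calculation places the step at a 33.5 kcal/mol reaction energy in electronic energy between the separate, relaxed molecules of the two sides at B3LYP-D3(BJ)/def2-SVP in the gas phase. The next two single points give a 32.0 kcal/mol reaction energy in electronic energy between the separate, relaxed molecules of the two sides at B3LYP/def2-SVP//B3LYP-D3(BJ)/def2-SVP in the gas phase and a 32.7 kcal/mol reaction energy in electronic energy between the separate, relaxed molecules of the two sides at B3LYP/6-31G(d)//B3LYP-D3(BJ)/def2-SVP in the gas phase. The remaining two give a 33.6 kcal/mol reaction energy in electronic energy between the separate, relaxed molecules of the two sides at M06-2X/6-311+G(d,p)//B3LYP-D3(BJ)/def2-SVP in the gas phase and a 32.7 kcal/mol reaction energy in electronic energy between the separate, relaxed molecules of the two sides at M06-2X/def2-TZVP//B3LYP-D3(BJ)/def2-SVP in the gas phase.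

That brings us to the shifts of the barrier, and the dispersion term has its own entry. At B3LYP-D3(BJ)/def2-SVP, in electronic energy, the D3(BJ) dispersion term lowers the barrier, counted from the reactant at its lowest located minimum, by 2.1 kcal/mol. Against the level of the geometry, the single points come one at a time. To begin with, in electronic energy in the gas phase, the change from B3LYP-D3(BJ)/def2-SVP to B3LYP/6-31G(d)//B3LYP-D3(BJ)/def2-SVP raises the barrier, counted from the reactant at its lowest located minimum, by 5.1 kcal/mol. Next, in electronic energy in the gas phase, the change from B3LYP-D3(BJ)/def2-SVP to M06-2X/6-311+G(d,p)//B3LYP-D3(BJ)/def2-SVP raises the barrier, counted from the reactant at its lowest located minimum, by 5.0 kcal/mol. Finally, in electronic energy in the gas phase, the change from B3LYP-D3(BJ)/def2-SVP to M06-2X/def2-TZVP//B3LYP-D3(BJ)/def2-SVP raises the barrier, counted from the reactant at its lowest located minimum, by 4.6 kcal/mol.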